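`C/[CH:5]=[N+:8](/C)[O-:1].C/[CH:7]=[CH:2]/CO>>C[C@@H:5]1[N:8](C)[O:1][C@H:2](CO)[C@H:7]1C`

`C/[CH:5]=[N+:8](/C)[O-:1].C/[CH:7]=[CH:2]/C(F)(F)F>>C[C@@H:5]1[N:8](C)[O:1][C@H:2](C(F)(F)F)[C@H:7]1C`

The two reactions shown share their class: either one, taken from left to right as drawn, is a 1,3-dipolar cycloaddition of a nitrone to an alkene.

Both reactions have the same nitrone on the left-hand side, with a double bond C5-N8 and a negatively charged O1 on the positively charged N8. Its partner in each case is an alkene with a double bond C7-C2, and C7 carries a methyl group. On the right-hand side of each reaction stands a single molecule with a five-membered ring, and the formal charges are gone. The new bonds C5-C7 and O1-C2 close that ring, which runs from O1 through N8, C5, C7 and C2 back to O1. The double bond C5-N8 drops to a single bond, and the double bond C7-C2 drops to a single bond. These changes are the same in both reactions. The one group that is changed is the group on C2: a hydroxymethyl group in the hydroxymethyl member, a trifluoromethyl group in the trifluoromethyl member. On the left-hand side it stands directly on C2, an atom of the alkene double bond. On the right-hand side it stands on that same C2, now a ring carbon bonded to O1 and C7, so the group sits directly on an atom whose bonds change.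

Which member has the lower, that is the more negative, reaction energy is said only for differences above 1.0 kcal/mol; the same structures, those optimised in the gas phase, are used in both media; both reaction energies are defined alike: the difference between the separate, relaxed molecules of the two sides, with the left-hand side subtracted; neither the kind of energy nor the level changes: each number is an electronic reaction energy at B3LYP-D3(BJ)/def2-SVP.

The hydroxymethyl member has a reaction energy of -35.0 kcal/mol in the gas phase, the trifluoromethyl member one of -29.6 kcal/mol: a difference of 5.4 kcal/mol, and the hydroxymethyl member lies lower.

In a conductor-like polarizable continuum model of acetonitrile, -29.2 kcal/mol is computed as the reaction energy of the hydroxymethyl member, -25.2 kcal/mol as that of the trifluoromethyl member: a difference of 4.0 kcal/mol, and the hydroxymethyl member lies lower.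

The difference, the trifluoromethyl member's reaction energy less the hydroxymethyl member's, is itself a reaction energy: that of a formal exchange, the trifluoromethyl member's reaction run forwards and the hydroxymethyl member's run backwards.

The shifts from the gas phase to the conductor-like model of acetonitrile are +5.8 kcal/mol (the hydroxymethyl member) and +4.4 kcal/mol (the trifluoromethyl member); the difference reads +5.4 kcal/mol in the gas phase and +4.0 kcal/mol in the conductor-like model of acetonitrile and so changes by 1.4 kcal/mol.

For 542 counted pairs from 654 reactions of the class, 0.7 kcal/mol is the median size of a difference's change, 4.0 kcal/mol that of a reaction energy's shift; in eight pairs out of ten the change is 1.4 kcal/mol or less; a lower member can be named in the gas phase in 389 pairs: in the conductor-like model of acetonitrile the same member is lower in 333, the other in none, and the call is too close in 56; the pairs counted for the class include this pair.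

In the case of one more pair from this class, carry the difference in the gas phase over unchanged; eight times out of ten the difference in the conductor-like model of acetonitrile lies within 1.4 kcal/mol of that; in 333 of the 389 ranked pairs the lower member stays the same; for a single reaction energy the median shift is 4.0 kcal/mol: at least twice a difference's 0.7 kcal/mol; the accuracy of the continuum model is not what these counts test.

In this pair the difference changes by 1.4 kcal/mol, within the rule's 1.4 kcal/mol; the ranking is the same both times: the hydroxymethyl member lies lower in the gas phase and in the conductor-like model of acetonitrile.

How often such an estimate holds was counted on some computed cases of the class; for further cases it may hold less often.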